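Start with what the forecaster had in front of it: the structures, the bonds that change, the level and the medium. It had no number from the calculation. Here is the step as drawn: `O=C(c1cc[c:9](-[c:8]2[n:2][o:3][c:4](=O)[o:1]2)s1)C(F)(F)F>>O=C(c1cc[c:9]([N:2]=[C:8]=[O:1])s1)C(F)(F)F.O=[C:4]=[O:3]`. As drawn, from left to right, this step is a loss of carbon dioxide from a dioxazolone to an isocyanate (the Lossen type).

What can you read off the drawing? The reactant has a five-membered ring attached to a thiophene, and the trifluoroacetyl group sits on the other carbon next to the sulfur. The ring atoms are C8, N2, O3, C4 and O1. As drawn, C9-N2 forms while C9-C8, N2-O3 and C4-O1 break. O3 and C4 leave as carbon dioxide, O1 stays on C8, and N2 ends up on C9.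

How would someone reason forward from there? The forecaster pictured the thienyl group shifting from C8 to N2 while the ring fragments. It expected nitrogen-oxygen cleavage to lead and the shift to lag slightly. The forecaster thought that the thienyl group should bridge and donate into the nitrogen as the nitrogen-oxygen bond stretched. The trifluoroacetyl group was thought to blunt the donor ability of C9 somewhat. The forecaster reasoned that such a ring should need heating to lose carbon dioxide, and that the ketone would push the barrier up a little. It expected C9-C8 to be moderately stretched at the transition state and C9-N2 to be still long there. The forecaster reasoned that breaking three bonds at once would keep the saddle from being very early; it concluded that the transition state should be central.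

Now to the calculation. How high is the barrier? For the energies, the level is ωB97M-V/def2-TZVP//B3LYP-D3(BJ)/def2-SVP in the gas phase, the energies are given in electronic energy and a barrier is counted from the reactant at its lowest located minimum, unless something else is named. The overall balance of the step is a reaction energy that comes to -39.3 kcal/mol in electronic energy between the separate, relaxed molecules of the two sides at ωB97M-V/def2-TZVP//B3LYP-D3(BJ)/def2-SVP in the gas phase. The climb to the saddle point comes out as a 43.7 kcal/mol barrier in electronic energy above the reactant at its lowest located minimum at ωB97M-V/def2-TZVP//B3LYP-D3(BJ)/def2-SVP in the gas phase. The blind forecast of 32.0 kcal/mol for the barrier in electronic energy above the reactant at its lowest located minimum at ωB97M-V/def2-TZVP//B3LYP-D3(BJ)/def2-SVP in the gas phase turned out 11.7 kcal/mol too low.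

That saddle point has a single imaginary frequency of 362i cm-1, and the path runs in one stage. Where do the atoms stand there? The optimised structure has a C9-N2 distance of 2.14 Å at the transition state. The forecast of 2.05 Å for C9-N2 turned out 0.09 Å too short, which counts as a hit. On the other side of C9 the path starts from a C9-C8 distance of 1.44 Å at the reactant end of the path and arrives at a C9-C8 distance of 1.51 Å at the transition state. The forecast of 1.70 Å for C9-C8 turned out 0.19 Å too long.

And the ring? One of its breaking bonds runs from an N2-O3 distance of 1.40 Å at the reactant end of the path to an N2-O3 distance of 1.90 Å at the transition state. The other runs from a C4-O1 distance of 1.39 Å at the reactant end of the path to a C4-O1 distance of 2.21 Å at the transition state.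

How far has each bond come? For this question, the bond orders are of Wiberg's kind, in the IAO basis and the charges are IAO charges, at B3LYP-D3(BJ)/def2-SVP. Look at O1, the ring oxygen that stays with the isocyanate: it carries a charge of -0.30 e on O1 at the reactant end of the path and then a charge of -0.47 e on O1 at the transition state. As drawn, C8-O1 and O3-C4 each rise to a double bond. The transition state has C8-O1 with a bond order of 1.53 and O3-C4 with a bond order of 1.68. Now the four bonds of the drawing. C9-N2 has made 13% of its change in bond order, and C9-C8 has made 19% of its change in bond order. N2-O3 has made 63% of its change in bond order, and C4-O1 has made 84% of its change in bond order. The guess on timing holds only in part: N2-O3 cleavage is ahead of the shift but behind C4-O1 cleavage, and the shift lags by more than forecast. The four forming and breaking bonds have made 45% of their change in bond order on average. The blind forecast that the transition state would be central holds: this is a central transition state.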